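`FC(F)(F)c1ccc([N:7]=[N+:9]=[N-:5])cc1.CC(=O)O[CH:4]=[CH2:6]>>CC(=O)O[C@H:4]1[N:7](c2ccc(C(F)(F)F)cc2)[N:9]=[N:5][CH2:6]1`

`FC(F)(F)c1ccc([N:7]=[N+:9]=[N-:5])cc1.C[CH:4]=[CH2:6]>>C[C@@H:4]1[N:7](c2ccc(C(F)(F)F)cc2)[N:9]=[N:5][CH2:6]1`

One class holds both reactions shown: taken from left to right as drawn, either one is a 1,3-dipolar cycloaddition of an azide to an alkene.

Both reactions start from the same azide: a benzene ring with the trifluoromethyl group on one carbon and, on the opposite carbon, a chain of three nitrogens. N7 ties the chain to the ring, N9 stands in the middle and N5 is the free end. N9 carries a formal plus charge and N5 a formal minus charge. The other molecule on the left-hand side is an alkene with C4 double-bonded to C6, and C6 is a plain methylene end. In the acetoxy member, C4 carries an acetoxy group, bound through its single-bonded oxygen, and this molecule is vinyl acetate. In the methyl member, C4 carries a methyl group, and this molecule is propene.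

The right-hand side of each reaction is one molecule with a ring of five atoms, running C4, N7, N9, N5, C6 and back to C4. Two new bonds stand there: N7-C4 forms and N5-C6 forms. C4-C6 drops to a single bond, and N7-N9 drops to a single bond. No link between two atoms is gone, and the formal charges on N9 and N5 have disappeared.

The group on C4 is the one change from member to member. On both sides it sits directly on an atom whose bonds change: on the left-hand side on an alkene carbon, on the right-hand side on the ring carbon bonded to N7.

Gas phase and electronic energy are common to the four reaction energies; lower means more negative or less positive, and a lower member is named only where the two differ by more than 1.0 kcal/mol; reactants and products keep the structures optimised at B3LYP-D3(BJ)/def2-SVP, at whichever level their energy is computed; right-hand side less left-hand side, taken between the separate, relaxed molecules of the two sides: that is either member's reaction energy.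

The reaction energies at B3LYP/def2-SVP are -24.5 kcal/mol (the acetoxy member) and -22.5 kcal/mol (the methyl member): a difference of 2.0 kcal/mol, and the acetoxy member lies lower.

At B3LYP-D3(BJ)/def2-SVP, -31.8 kcal/mol is computed as the reaction energy of the acetoxy member, -29.3 kcal/mol as that of the methyl member: the acetoxy member is lower in reaction energy by 2.5 kcal/mol.

Subtracting the acetoxy member's reaction energy from the methyl member's gives the energy of a formal exchange: the methyl member's reaction forwards, the acetoxy member's backwards.

The step from B3LYP/def2-SVP to B3LYP-D3(BJ)/def2-SVP changes the reaction energy of the acetoxy member by -7.3 kcal/mol and that of the methyl member by -6.8 kcal/mol; the difference between the two changes by 0.5 kcal/mol, from +2.0 kcal/mol to +2.5 kcal/mol.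

In this class, where 837 pairs of 758 reactions are counted, the median sizes are 7.1 kcal/mol for the shift of a reaction energy and 0.6 kcal/mol for the change of a difference; in eight pairs out of ten the change stays at 1.2 kcal/mol or less; of 578 pairs with a lower member at B3LYP/def2-SVP, that member is still the lower at B3LYP-D3(BJ)/def2-SVP in 501, the other one in none, and the call is too close in 77; the pairs counted for the class include this pair.

Looking ahead to the next pair of this class, the difference at B3LYP/def2-SVP serves as the estimate at B3LYP-D3(BJ)/def2-SVP, to within 1.2 kcal/mol eight times out of ten; the lower member stays the lower in 501 of 578 pairs that can be ranked; a difference changes by 0.6 kcal/mol in the median, a reaction energy on its own shifts by 7.1 kcal/mol: at least twice as much; the 1.2 kcal/mol reflects how the differences scatter, not how accurate either level is.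

In this pair the difference changes by 0.5 kcal/mol, within the rule's 1.2 kcal/mol; the acetoxy member stays the lower member, at B3LYP/def2-SVP and at B3LYP-D3(BJ)/def2-SVP.

How often such an estimate holds was counted on some computed cases of the class; for further cases it may hold less often.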